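`CCOC(=O)/[C:4]([CH:3]=[CH2:9])=[CH:7]/[CH:5]=[CH:8]\[CH3:2]>>CCOC(=O)[C:4](=[CH:3]/[CH3:9])/[CH:7]=[CH:5]\[CH:8]=[CH2:2]`

`CO/[C:4]([CH:3]=[CH2:9])=[CH:7]/[CH:5]=[CH:8]\[CH3:2]>>CO[C:4](=[CH:3]/[CH3:9])/[CH:7]=[CH:5]\[CH:8]=[CH2:2]`

Each of the two reactions drawn here, read from left to right, is a [1,7]-sigmatropic hydrogen shift.

One change separates the two structures: C4 bears an ethoxycarbonyl group in the ethoxycarbonyl member and a methoxy group in the methoxy member. Everything else in the drawings is identical. Each reactant is an open-chain triene on seven carbons, read along the chain as C9, C3, C4, C7, C5, C8, C2. C9 is a methylene end, double-bonded to C3; C4 is double-bonded to C7 and C5 to C8; C2 is a methyl end that carries H2. In both reactions, H2-C9 forms and H2-C2 breaks. Note to self: the carbon chain has its own changes to track. C3-C9, C7-C4 and C8-C5 each drop to a single bond; C4-C3, C5-C7 and C2-C8 each rise to a double bond. The changed group stands on C4, away from both bonds to H2: C3 lies between C4 and C9, and C7, C5 and C8 lie between C4 and C2. Each product is a triene on the same seven carbons, with C2 as its methylene end and C9 as its methyl end, which holds H2.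

At 1.0 kcal/mol or less a gap counts as too close to call; all barriers here are electronic energies in the gas phase; the zero of both barriers is the reactant at its lowest located minimum; the energies at both levels rest on the geometries optimised at B3LYP-D3(BJ)/def2-SVP.

The ethoxycarbonyl member's barrier stands at 23.0 kcal/mol and the methoxy member's at 27.8 kcal/mol at B3LYP/def2-SVP: the two lie 4.8 kcal/mol apart, and the ethoxycarbonyl member has the lower barrier.

At B3LYP-D3(BJ)/def2-SVP, the ethoxycarbonyl member has a barrier of 20.7 kcal/mol and the methoxy member one of 25.4 kcal/mol; the gap is 4.7 kcal/mol, and the lower barrier is the ethoxycarbonyl member's.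

The change from B3LYP/def2-SVP to B3LYP-D3(BJ)/def2-SVP moves the ethoxycarbonyl member's barrier by -2.3 kcal/mol and the methoxy member's by -2.4 kcal/mol; the gap between the two, counted as the methoxy member's barrier less the ethoxycarbonyl member's, changes from +4.8 kcal/mol to +4.7 kcal/mol, by 0.1 kcal/mol.

With 164 pairs of 66 reactions of this class counted, by size, the median move is 2.3 kcal/mol for a barrier and 0.3 kcal/mol for a gap, and eight gaps of ten move by 0.5 kcal/mol or less; the order that is called at B3LYP/def2-SVP, in 94 pairs, stands at B3LYP-D3(BJ)/def2-SVP in 88, is turned round in 1 and is too close to call in 5; this pair is one of those counted.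

Where a further pair of the class comes in, carry the gap over from B3LYP/def2-SVP to B3LYP-D3(BJ)/def2-SVP unchanged and allow 0.5 kcal/mol, which covers eight cases of ten; a barrier by itself moves by 2.3 kcal/mol in the median, at least twice as far as a gap (0.3 kcal/mol); these numbers are on the change of level alone, not on how true either level is.

This pair's gap moves by 0.1 kcal/mol, within the 0.5 kcal/mol that eight of ten keep; the pair's order holds: the ethoxycarbonyl member has the lower barrier at B3LYP/def2-SVP and at B3LYP-D3(BJ)/def2-SVP.

How often such an estimate holds was counted on some computed cases of the class; for further cases it may hold less often.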